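`COC[NH2+:3][BH3-:6].C1C[C:9](=[O:5])C1>>COC[NH:3][BH2:6].C1C[CH:9]([OH:5])C1`

`C1CC1[NH2+:3][BH3-:6].C1C[C:9](=[O:5])C1>>C1CC1[NH:3][BH2:6].C1C[CH:9]([OH:5])C1`

The two reactions drawn here belong to one class: read from left to right, each is a transfer of two hydrogens from an amine borane to a carbonyl group.

The single change between the two structures is the group on N3: a methoxymethyl group in the methoxymethyl member, a cyclopropyl group in the cyclopropyl member. The methoxymethyl group is a methylene carbon joined to an ether oxygen that bears a methyl group. The cyclopropyl group is a three-membered carbon ring, attached through one ring carbon. N3 is one of the reacting atoms, and the varied group stands directly on this atom, which loses a bond. In each amine borane, N3 carries a formal positive charge and two hydrogens, one of them H3; it is bonded to B6, which carries a formal negative charge and three hydrogens, one of them H6. The partner in both members is cyclobutanone, a ring of four carbons with a ketone group. Its carbonyl carbon is C9 and its oxygen is O5. Both members undergo the same bond changes: H3-N3 and B6-H6 break, H3-O5 and H6-C9 form, and C9-O5 drops to a single bond. The products are cyclobutanol, with the former H6 on C9 and the former H3 on O5, and a neutral aminoborane in which N3 retains the varied group and one hydrogen, and B6 retains two hydrogens.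

For either member a barrier is the height above the separated molecules; the numbers compared are electronic energies in the gas phase; which barrier is the lower is said only for gaps over 1.0 kcal/mol; no structure is optimised anew for either level: the geometries are those of B3LYP-D3(BJ)/def2-SVP.

At M06-2X/def2-TZVP one finds a barrier of 6.5 kcal/mol for the methoxymethyl member and of 4.3 kcal/mol for the cyclopropyl member; between the two lies a gap of 2.2 kcal/mol, the cyclopropyl member being the lower.

The barriers at ωB97M-V/def2-TZVP are 8.6 kcal/mol for the methoxymethyl member and 6.1 kcal/mol for the cyclopropyl member; the gap is 2.5 kcal/mol, and the lower barrier is the cyclopropyl member's.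

The change from M06-2X/def2-TZVP to ωB97M-V/def2-TZVP moves the methoxymethyl member's barrier by +2.1 kcal/mol and the cyclopropyl member's by +1.8 kcal/mol; with its sign, as the cyclopropyl member's barrier less the methoxymethyl member's, the gap reads -2.2 kcal/mol and then -2.5 kcal/mol: a move of 0.3 kcal/mol.

Over 85 counted pairs, made of 88 reactions of this class, 1.9 kcal/mol is the median size of a barrier's move and 0.2 kcal/mol that of a gap's; eight of ten gaps move by 0.3 kcal/mol or less; where the gap is called at M06-2X/def2-TZVP, in 49 pairs, the order holds at ωB97M-V/def2-TZVP in 48, turns in none and is too close to call in 1; this pair is among those counted.

With a further pair of the class in view, what the gap is at M06-2X/def2-TZVP serves as the estimate at ωB97M-V/def2-TZVP, and 0.3 kcal/mol is what eight of ten keep within; a single barrier is another matter: its median move, 1.9 kcal/mol, is at least twice the gap's, 0.2 kcal/mol; these numbers are on the change of level alone, not on how true either level is.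

Here the gap moves by 0.3 kcal/mol and so lies within the 0.3 kcal/mol that eight of ten keep; the cyclopropyl member has the lower barrier at M06-2X/def2-TZVP and at ωB97M-V/def2-TZVP alike: the order holds.

How often such an estimate holds was counted on some computed cases of the class; for further cases it may hold less often.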